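Trace the reaction `CC(C)CC[S:6]C.C[C:2](=[O:8])[O:9][OH:3]>>CC(C)CC[S@@:6](C)=[O:3].C[C:2]([OH:8])=[O:9]` from the reactant end of its path to the product end, and say where the transition state lies and in what sequence the bonds change.

Start with what the drawing shows. S6 is a sulfide sulfur: it carries a methyl group and a branched alkyl chain and has no bond to oxygen. In the other reactant, C2 bears a methyl group, the doubly bonded O8 and the singly bonded O9. O9 is joined to O3, and O3 carries H3, so an oxygen-oxygen link stands next to the carbonyl group. On the right-hand side of the drawing, S6 carries O3 as a double bond, and C2 carries O9 as a double bond and O8 with the former H3 as a hydroxyl group. As drawn, from left to right, this step is an oxidation of a sulfide or thiophene at sulfur by a peracid.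

Comparing the two sides, S6-O3 forms and H3-O8 forms, while O3-H3 breaks and O3-O9 breaks. At the carbonyl carbon, C2-O8 drops to a single bond and O9-C2 rises to a double bond. O3 thus passes from O9 to S6, and H3 passes from O3 to O8.

The drawing leaves three matters open: how high the barrier is, where the transition state lies, and in what sequence these bonds change. The path answers them in turn.

Barriers are counted from the complex of the two partners; unless something else is named they are given in electronic energy, in the gas phase, at B3LYP-D3(BJ)/def2-SVP. The bond orders are of Wiberg's kind, in the IAO basis and the charges are IAO charges.

For O3 and the atoms S6, H3 and O9 around it, the calculation finds that at 2% of the stretch of the path in which the bonds change the electronic energy at B3LYP-D3(BJ)/def2-SVP in the gas phase is 6.8 kcal/mol above the complex of the two partners, with S6-O3 at 2.51 Å (bond order 0.11), H3-O8 at 1.80 Å (0.08), O3-H3 at 0.99 Å (0.76), O3-O9 at 1.50 Å (0.87).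

Where does the transition state lie? The transition state lies at 37% of the stretch of the path in which the bonds change. Judged by how far the bond changes have come, the transition state is early.

How high is the barrier? In the calculation the climb comes to a 12.1 kcal/mol barrier in electronic energy above the complex of the two partners at B3LYP-D3(BJ)/def2-SVP in the gas phase. Beside it stands a 20.5 kcal/mol barrier in electronic energy above the complex of the two partners at ωB97M-V/def2-TZVP//B3LYP-D3(BJ)/def2-SVP in the gas phase.

Which has come further at the transition state, O3-O9 or O3-H3? At the transition state, O3-O9 is further along than O3-H3.

And of S6-O3 and H3-O8? At the transition state, H3-O8 is less advanced than S6-O3.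

Turning to H3, O3 and O8, the calculation shows that at 100% of the stretch of the path in which the bonds change the electronic energy at B3LYP-D3(BJ)/def2-SVP in the gas phase is 18.1 kcal/mol below the complex of the two partners, with S6-O3 at 1.62 Å (bond order 1.07), H3-O8 at 1.07 Å (0.63), O3-H3 at 1.49 Å (0.23), O3-O9 at 2.34 Å (0.02). At 100% of that stretch the path is not yet at its end: the energy there lies 26.1 kcal/mol above the minimum at the product end of the path. The step as a whole has, as computed, a -44.2 kcal/mol reaction energy in electronic energy between the minima at the two ends of the path at B3LYP-D3(BJ)/def2-SVP in the gas phase.

Do the bonds change together or one after the other? Along the path O3-O9 changes before H3-O8, and along the path O3-H3 lags behind S6-O3. Along the path H3-O8 and O3-H3 change together. The path has a single stage.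

At what place in the stretch does each change reach its midpoint? O3-O9 is half changed at 39% of the stretch of the path in which the bonds change, and S6-O3 is half changed at 50% of that stretch. H3-O8 is half changed at 88% of that stretch, and O3-H3 is half changed at 90% of that stretch. A basis as small as def2-SVP describes oxidised sulfur poorly. B3LYP-D3(BJ)/def2-SVP puts this step's reaction energy too high: on the same geometries ωB97M-V/def2-TZVP gives -53.8 kcal/mol.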